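`CC(=O)[CH:9]=[N+:2]=[N-:1].C/[CH:6]=[N:7]/c1ccc(Cl)cc1`

On the left of the drawing, an acetyl group sits on C9, which also keeps one hydrogen and carries N2, and N2 in turn carries N1. In the other molecule, a methyl group sits on C6 and a chlorophenyl ring sits on N7, with C6 and N7 joined by a double bond. The step as drawn is `CC(=O)[CH:9]=[N+:2]=[N-:1].C/[CH:6]=[N:7]/c1ccc(Cl)cc1>>CC(=O)[C@H:9]1[N:2]=[N:1][N:7](c2ccc(Cl)cc2)[C@H:6]1C`. The step drawn here, read from left to right, is a 1,3-dipolar cycloaddition of a diazo compound to an imine. Partner A is `CC(=O)[CH:9]=[N+:2]=[N-:1]`, which bears N1, N2 and C9, and partner B is `C/[CH:6]=[N:7]/c1ccc(Cl)cc1`, which bears C6 and N7.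

Comparing the two sides, C9-C6 and N1-N7 are the two bonds that form. C9-N2 drops to a single bond, and C6-N7 drops to a single bond. The product holds a ring of five atoms. So what does the structure look like at the top of the path? How long are the new bonds there, and which of them has come further?

The optimised structure has C9-C6 at 1.98 Å and N1-N7 at 2.25 Å at the transition state. For comparison, the calculation has a C9-C6 distance of 1.54 Å at the product end of the path and an N1-N7 distance of 1.36 Å. Charges are IAO charges and bond orders are Wiberg bond orders in the IAO basis, at B3LYP-D3(BJ)/def2-SVP. On that count, C9-C6 has covered 51% of the way to its product bond order at the transition state, and N1-N7 has covered 25% of the way to its product bond order. At the transition state, N1-N7 is less advanced than C9-C6. And the bonds drawn double on the left? The same structure has C9-N2 with a bond order of 1.11 at the transition state, C6-N7 with a bond order of 1.41 and N2-N1 with a bond order of 2.36. Where does all this place the top of the path between the two ends? The saddle point is early, and the path runs in one stage.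

Which partner gives up electrons on the way there? Partner A has given up 0.12 e of charge at the transition state, and partner B has taken up 0.12 e of charge at the transition state. Which pair of frontier orbitals is the closer one? The gap from the HOMO of partner B to the LUMO of partner A at B3LYP-D3(BJ)/def2-SVP, 4.0 eV, is smaller than the gap from the HOMO of partner A to the LUMO of partner B at B3LYP-D3(BJ)/def2-SVP, 5.7 eV.

Now the question every bench chemist asks: how high is the climb? The setting, unless another is named: electronic energy, ωB97M-V/def2-TZVP//B3LYP-D3(BJ)/def2-SVP, the gas phase, with a barrier measured from the separated molecules. The calculation gives a barrier of 21.8 kcal/mol at ωB97M-V/def2-TZVP//B3LYP-D3(BJ)/def2-SVP in the gas phase, in electronic energy, above the separated molecules. What does a polar solvent do to that climb? At B3LYP-D3(BJ)/def2-SVP, in electronic energy, the SMD (solvation model based on density) continuum model of acetonitrile in place of the gas phase moves the barrier, counted from the separated molecules, by 0.2 kcal/mol: the two values count as about the same. And where does the step end? It closes with a -20.4 kcal/mol reaction energy at ωB97M-V/def2-TZVP//B3LYP-D3(BJ)/def2-SVP in the gas phase, in electronic energy, between the separate, relaxed molecules of the two sides.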